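A: How high is the barrier in this step?

B: Start from the drawing, and the barrier comes at the end: `CCCC[C:2]([C@H]1O[C@H]1C(N(C)C)=[O:6])=[O:8].[IrH+:4]<-1<-2<-3<-45(<-[NH2:9]CC[N:5]5S(C)(=O)=O)<-[c]5([c]1(C)[c]4([c-]2([c]53C)C)C)C>>CCCC[C@H:2]([C@H]1O[C@H]1C(N(C)C)=[O:6])[OH:8].[Ir+:4]1<-2<-3<-4<-5([NH:9]CC[N:5]1S(=O)(=O)C)<-[c]1([c]5([c]2([c]3(C)[c-]14C)C)C)C`

A: What kind of step is it?

B: The step is the reduction of a carbonyl group by an iridium hydride and the amine bound beside it.

A: And the tool behind this walk?

B: Both geometries and energies rest on OrbMol v2, a neural network potential.

A: What sits on the metal?

B: At the start Ir4 carries pentamethylcyclopentadienyl and a mesylated ethylenediamine. Arrows mark ligand atoms that lend electrons to the metal, and neighbouring carbons with arrows are held side-on as one unit. Ir4 also carries H4 directly. N5 carries a methanesulfonyl group, two carbons link it to N9, and together with Ir4 these atoms form a five-membered ring. N9 carries H9a and H9b.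

A: Is the whole thing charged?

B: The whole is neutral, as the charges drawn on the metal and on its ring cancel.

A: And the partner?

B: C2 is a ketone carbon, double-bonded to O8, and it carries a butyl chain and an epoxide ring. The other epoxide carbon carries an amide carbon, double-bonded to O6, with a dimethylamino group on it.

A: Which atoms move?

B: In the drawing C2-H4 and O8-H9b form, and Ir4-H4 and N9-H9b break. The end drawing has an alcohol at C2, with the epoxide and the amide still in place, and H9a still on N9.

A: Do the two drawn molecules drift apart?

B: The two molecules make up a single complex at the start and at the end.

A: The drawing leaves the timing open. How far along are the hydrogens at the transition state?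

B: At the transition state the hydride lies nearer to carbon than to the metal but still bridges both, and the proton is on the move. In the starting form Ir4-H4 is 1.60 Å, at the top of the barrier 1.96 Å. C2-H4 is 1.20 Å at the top of the barrier and 1.10 Å in the final form. N9-H9b is 1.02 Å in the starting form and 1.09 Å at the top of the barrier. O8-H9b is 0.99 Å in the final form. The saddle-point length of O8-H9b is left out, as the method fixes it less well.

A: What do the heavy atoms do meanwhile?

B: O8-C2 runs from 1.21 Å in the starting form to 1.33 Å at the top of the barrier and to 1.41 Å in the final form. Ir4-N9 runs from 2.14 Å through 2.10 Å at the top of the barrier to 1.98 Å. Ir4-N5 is 2.12 Å in the starting form, 2.07 Å at the top of the barrier and 2.02 Å in the final form. The angle N9-H9b-O8 is 164° at the top of the barrier.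

A: How far is H9a from the amide oxygen O6?

B: H9a···O6 is 2.9 Å in the starting form, 2.3 Å at the top of the barrier and 2.3 Å in the final form.

A: Now the energies. What stands behind that tool?

B: OrbMol v2 was fitted to ωB97M-V/def2-TZVPD; a small network taught at that level on like steps corrected its electronic energies.

A: Where is the zero?

B: Counting starts at the starting minimum, in gas-phase electronic energy. The step climbs to a saddle point 12.3 kcal/mol above the start. Just one starting conformer and arrangement of the partners was followed. Counted from the start, the final form is 1.6 kcal/mol lower. The final form has an activation barrier of 13.9 kcal/mol for the way back.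

A: One last caution?

B: Zero-point energy is missing from the electronic energies, while a hydrogen moves in this step.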